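The one bond to be broken in the reaction `CC(C)[C:7]1=[CH:9][C:1](=O)[C@@H:8]1C#N>>CC(C)/[C:7]([CH:9]=[C:1]=O)=[CH:8]/C#N` is C1-C8, and no bond has to be made between atoms that are unbonded in the reactant. As drawn, from left to right, this step is an electrocyclic ring opening of a cyclobutenone to a vinylketene. The reactant is a four-membered carbocycle whose ring runs C1, C9, C7, C8 and back to C1. C1 is the ketone carbon and carries the carbonyl oxygen outside the ring. C9 bears one hydrogen and is joined to C7 by the ring double bond. C7 bears the isopropyl group. C8 is the tetrahedral stereocentre of the molecule: it bears one hydrogen and the cyano group, and its two ring bonds run to C1 and C7. Of the four ring bonds, C1-C8 breaks, and the ring is lost with it. The other three bonds stay in place and change their order. C1-C9 rises to a double bond, C7-C8 rises to a double bond, and C9-C7 drops to a single bond. The isopropyl group, the cyano group and the carbonyl oxygen stay on their atoms, and neither hydrogen moves. The product is an open chain with two new double bonds. C1 now bears the oxygen and C9 as its two neighbours, forming the ketene unit, and C8 has become a trigonal alkene carbon that bears its hydrogen and the cyano group. As drawn, the isopropyl group on C7 and the cyano group on C8 stand on opposite sides of the new C7-C8 double bond. In this class one molecule passes through the saddle point; level, geometries and harmonic frequencies: B3LYP-D3(BJ)/def2-SVP; an ideal gas, 298.15 K, 1 atm; barriers count from the minimum at the reactant end of the path. The Gibbs free energy of activation is the electronic barrier plus the changes in zero-point energy and thermal enthalpy, plus the entropy term, which is minus the temperature times the change in entropy. This reaction's barrier: 22.3 kcal/mol in electronic energy, 21.0 kcal/mol in free energy; the correction is -1.3 kcal/mol. Over 96 counted reactions of the class: a median of -1.4 kcal/mol, -2.0 kcal/mol to -1.0 kcal/mol for four in five; here it lies inside that range. Taking 1.4 kcal/mol off the electronic barrier of each of these reactions gave the one in free energy to within 0.6 kcal/mol in at least four cases in five: the margin to keep. Here: 22.3 kcal/mol less 1.4 kcal/mol leaves 20.9 kcal/mol, against 21.0 kcal/mol computed: 0.1 kcal/mol apart, inside the margin.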